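`CC(C)C1(C(C)C)C[C:2](=[O+:6][O-:5])C1`

What has to be made, and what has to be broken, among C2, O5 and O6 in `CC(C)C1(C(C)C)C[C:2](=[O+:6][O-:5])C1>>CC(C)C1(C(C)C)C[C:2]2(C1)[O:6][O:5]2`? The step drawn here, read from left to right, is a closure of a carbonyl oxide to a dioxirane. You have one new bond to make: C2-O5 forms. Does anything break outright? No bond does, and C2-O6 drops to a single bond. Now look at the reactant. It holds a four-membered carbon ring, and C2 is one of the ring atoms. C2 has two methylene neighbours in that ring, and across the ring from C2 stands a quaternary carbon carrying two isopropyl groups. Outside the ring, C2 is double-bonded to O6, and O6 is bonded to the terminal O5. What carries the charges? O6 has the formal positive charge and O5 the formal negative one. The product has a new three-membered ring of C2, O6 and O5, which shares C2 with the four-membered ring, and both formal charges are gone. C2 now bears two oxygens and two methylene carbons. On geometries from B3LYP-D3(BJ)/def2-SVP throughout: electronic energies in the gas phase, with barriers from the reactant at its lowest located minimum. This step's barrier is 19.9 kcal/mol at M06-2X/def2-TZVP and 17.1 kcal/mol at ωB97M-V/def2-TZVP: it moves by -2.8 kcal/mol. In its class 32 steps are computed alike, median move -2.5 kcal/mol; eight of ten of those steps lie between -2.8 kcal/mol and -2.3 kcal/mol: this step lies at the lower edge of that span. What carries over to a next step computed alike is the barrier at M06-2X/def2-TZVP plus the class's median, with an allowance of 0.3 kcal/mol, as an estimate of the barrier at ωB97M-V/def2-TZVP: in the class itself that held for eight of ten or more of the steps. By themselves this step's two barriers differ by 2.8 kcal/mol; with the median added the sum reads 17.4 kcal/mol and misses by 0.3 kcal/mol: within the allowance. The 32 steps counted include this step.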